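Two bonds have to be made in `CC(=O)/[CH:6]=[N+:4](/C)[O-:5].COC[C:1](C)=[CH2:2]>>COC[C@@:1]1(C)[O:5][N:4](C)[C@@H:6](C(C)=O)[CH2:2]1`: C6-C2 and O5-C1. Two drawn double bonds give way: C6-N4 drops to a single bond, and C2-C1 drops to a single bond. In the first molecule, C6 carries the acetyl group, and N4 carries a methyl group and O5. In the second, C1 carries a methyl group and a methoxymethyl group, and C2 is the methylene end. C2 bonds to C6 and O5 bonds to C1, so the product holds a ring of five atoms: C1, O5, N4, C6 and C2.

The step drawn here, read from left to right, is a 1,3-dipolar cycloaddition of a nitrone to an alkene.

The geometry comes from B3LYP-D3(BJ)/def2-SVP: the saddle point and the minima on both sides were optimised there, and every other level is a single point on those geometries. At the saddle point the reacting atoms form a ring of five atoms, and the transition state is endo, with the acetyl carbonyl group s-trans to the C6-N4 double bond.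

How high is the saddle point at the level of its geometry? What follows is electronic energy at B3LYP-D3(BJ)/def2-SVP in the gas phase, with each barrier counted from the separated molecules, wherever nothing else is named. The calculation gives a barrier of 8.8 kcal/mol above the separated molecules, in electronic energy at B3LYP-D3(BJ)/def2-SVP in the gas phase.

What do the single points give? The first carries a barrier of 10.0 kcal/mol above the separated molecules, in electronic energy at M06-2X/6-31G(d)//B3LYP-D3(BJ)/def2-SVP in the gas phase. The next keeps that functional, changes the basis set and comes to a barrier of 12.0 kcal/mol above the separated molecules, in electronic energy at M06-2X/6-311+G(d,p)//B3LYP-D3(BJ)/def2-SVP in the gas phase. Three further single points use a second functional, each with its own basis set. The first of these has a barrier of 10.8 kcal/mol above the separated molecules, in electronic energy at ωB97X-D/def2-SVP//B3LYP-D3(BJ)/def2-SVP in the gas phase. The second has a barrier of 13.2 kcal/mol above the separated molecules, in electronic energy at ωB97X-D/6-311+G(d,p)//B3LYP-D3(BJ)/def2-SVP in the gas phase. The third has a barrier of 15.6 kcal/mol above the separated molecules, in electronic energy at ωB97X-D/def2-TZVP//B3LYP-D3(BJ)/def2-SVP in the gas phase.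

Now the two ends of the step, the separate molecules on the left and the ring on the right: what energy lies between them? For the step as a whole, the optimised structures have a reaction energy of -31.0 kcal/mol between the separate, relaxed molecules of the two sides, in electronic energy at B3LYP-D3(BJ)/def2-SVP in the gas phase. The first single point carries a reaction energy of -41.6 kcal/mol between the separate, relaxed molecules of the two sides, in electronic energy at M06-2X/6-31G(d)//B3LYP-D3(BJ)/def2-SVP in the gas phase. Its partner with the same functional carries a reaction energy of -37.0 kcal/mol between the separate, relaxed molecules of the two sides, in electronic energy at M06-2X/6-311+G(d,p)//B3LYP-D3(BJ)/def2-SVP in the gas phase. With the second functional, the series opens with a reaction energy of -38.9 kcal/mol between the separate, relaxed molecules of the two sides, in electronic energy at ωB97X-D/def2-SVP//B3LYP-D3(BJ)/def2-SVP in the gas phase. Next stands a reaction energy of -33.6 kcal/mol between the separate, relaxed molecules of the two sides, in electronic energy at ωB97X-D/6-311+G(d,p)//B3LYP-D3(BJ)/def2-SVP in the gas phase. The series closes with a reaction energy of -31.4 kcal/mol between the separate, relaxed molecules of the two sides, in electronic energy at ωB97X-D/def2-TZVP//B3LYP-D3(BJ)/def2-SVP in the gas phase.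

How far does each single point lie from the barrier at the level of the geometry? The levels come in the same sequence as before. Beginning with the first single point, in electronic energy in the gas phase, the change from B3LYP-D3(BJ)/def2-SVP to M06-2X/6-31G(d)//B3LYP-D3(BJ)/def2-SVP raises the barrier, counted from the separated molecules, by 1.2 kcal/mol. For its partner, in electronic energy in the gas phase, the change from B3LYP-D3(BJ)/def2-SVP to M06-2X/6-311+G(d,p)//B3LYP-D3(BJ)/def2-SVP raises the barrier, counted from the separated molecules, by 3.2 kcal/mol. Turning to the second functional, in electronic energy in the gas phase, the change from B3LYP-D3(BJ)/def2-SVP to ωB97X-D/def2-SVP//B3LYP-D3(BJ)/def2-SVP raises the barrier, counted from the separated molecules, by 2.0 kcal/mol. For the next single point, in electronic energy in the gas phase, the change from B3LYP-D3(BJ)/def2-SVP to ωB97X-D/6-311+G(d,p)//B3LYP-D3(BJ)/def2-SVP raises the barrier, counted from the separated molecules, by 4.4 kcal/mol. With the last of them, in electronic energy in the gas phase, the change from B3LYP-D3(BJ)/def2-SVP to ωB97X-D/def2-TZVP//B3LYP-D3(BJ)/def2-SVP raises the barrier, counted from the separated molecules, by 6.8 kcal/mol.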